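`CC(C)O[C:7](=[O:3])[CH:2]=[C:6]=[O:9].Cl[C:4]#[CH:1]`

What sits on the reacting atoms, as drawn? C7 carries the isopropoxy group through its ether oxygen and holds O3 by a double bond. C2 bears one hydrogen and stands between C7 and C6. C6 is the ketene carbon, double-bonded to both C2 and O9. On the other partner, C4 carries the chlorine and C1 carries a hydrogen, and a triple bond joins the two.

The step as drawn runs `CC(C)O[C:7](=[O:3])[CH:2]=[C:6]=[O:9].Cl[C:4]#[CH:1]>>CC(C)O[c:7]1[o:3][c:4](Cl)[cH:1][c:6](=[O:9])[cH:2]1`. As drawn, from left to right, this step is a [4+2] cycloaddition of an alpha-oxoketene with an alkyne to a 4H-pyran-4-one. Two bonds form here: O3-C4 and C6-C1. The product as drawn holds a six-membered ring.

The forecaster reasoned that the cumulated system would pull density away from C6 and leave it strongly electrophilic. It reasoned that the lone pairs on chlorine would push density toward C1 and make C1 the nucleophilic end. The forecaster concluded that attack of C1 on C6 would drive the step. The forecaster expected C6-C1 to form ahead of O3-C4. The forecaster pictured a single transition state with the second bond closing in a shallow region beyond it, a path in two stages. The forecaster expected that transition state to sit near the middle of the path. The forecaster reasoned that alkynes would be less eager partners than alkenes and that the ketene would be reactive within limits. From that it guessed a value for the barrier.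

A sceptic wants all of this tested against the calculation. One convention comes first: barriers are counted from the complex of the two partners; unless something else is named they are given in electronic energy, in the gas phase, at B3LYP-D3(BJ)/def2-SVP. For the bonds, the charges are IAO charges and the bond orders are of Wiberg's kind, in the IAO basis.

How long are O3-C4 and C6-C1 on the way up? 25% into the stretch of the path in which the bonds change, the electronic energy at B3LYP-D3(BJ)/def2-SVP in the gas phase stands at 20.0 kcal/mol above the complex of the two partners; O3-C4 is 2.32 Å long (bond order 0.09), C6-C1 is 2.12 Å long (0.27).

Where does the transition state lie? The transition state comes at 32% of the stretch of the path in which the bonds change. The blind forecast that the transition state would be central does not hold: the two forming bonds have made 24% of their change in bond order at the transition state, on average: by that measure (under 40% early, over 60% late) it is early; where it lies on the way, in per cent of the stretch, is another measure.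

How high does that transition state stand? The calculation returns a barrier in electronic energy above the complex of the two partners at ωB97M-V/def2-TZVP//B3LYP-D3(BJ)/def2-SVP in the gas phase that comes to 27.1 kcal/mol. Beside it stands a barrier in electronic energy above the complex of the two partners at B3LYP-D3(BJ)/def2-SVP in the gas phase that comes to 20.6 kcal/mol. The blind forecast of 22.0 kcal/mol for the barrier in electronic energy above the complex of the two partners at B3LYP-D3(BJ)/def2-SVP in the gas phase was 1.4 kcal/mol too high, which counts as a hit.

Which of the forming bonds is further on at that saddle point? At the transition state, C6-C1 is further along than O3-C4.

Do C6-C1 and O3-C4 change together or one after the other? The blind forecast that C6-C1 would change before O3-C4 along the path holds: along the path C6-C1 changes before O3-C4. For C6-C1 the midpoint is plain: C6-C1 is half changed at 42% of the stretch of the path in which the bonds change. The partner bond has its own: O3-C4 is half changed at 63% of that stretch.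

And how many stages does the change of the bonds take? The blind forecast that the path would run in two stages does not hold: along the path the bonds change in one stage.

What do O3-C4 and C6-C1 show beyond the transition state? 51% into the stretch of the path in which the bonds change, the electronic energy at B3LYP-D3(BJ)/def2-SVP in the gas phase stands at 14.9 kcal/mol above the complex of the two partners; O3-C4 is 2.09 Å long (bond order 0.35), C6-C1 is 1.80 Å long (0.65). At 51% of that stretch the path is not yet at its end: the energy there lies 64.2 kcal/mol above the minimum at the product end of the path. The step has a reaction energy of -49.3 kcal/mol in electronic energy between the minima at the two ends of the path at B3LYP-D3(BJ)/def2-SVP in the gas phase.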